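`FC(F)[CH2:3][OH:8].C1C[C:9](=[O:4])C1>>FC(F)[CH:3]=[O:8].C1C[CH:9]([OH:4])C1`

`C1CC1[CH2:3][OH:8].C1C[C:9](=[O:4])C1>>C1CC1[CH:3]=[O:8].C1C[CH:9]([OH:4])C1`

Read from left to right, both reactions drawn here are of one class: each is an uncatalysed transfer of two hydrogens from an alcohol to a carbonyl group.

One swap separates the two drawings: the group on C3 is difluoromethyl in the difluoromethyl member and cyclopropyl in the cyclopropyl member. The alcohol is difluoroethanol in the difluoromethyl member and cyclopropylmethanol in the cyclopropyl member. Both are primary alcohols: C3 bears two hydrogens, one of them named H3, and the hydroxyl oxygen O8, which carries H8. The other partner in both reactions is cyclobutanone, a ring of four carbons with a ketone oxygen outside the ring. Its carbonyl carbon is C9, double-bonded to O4.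

Bond changes, the same for both members: H3-C3 breaks and H3-C9 forms; O8-H8 breaks and H8-O4 forms. C3-O8 rises to a double bond, and C9-O4 drops to a single bond.

Placement of the swapped group: it is bonded directly to C3, the atom at which H3-C3 breaks. None of its own atoms carries a label.

Products: an aldehyde with C3 as its carbonyl carbon and O8 as its oxygen, difluoroacetaldehyde in the difluoromethyl member and cyclopropanecarbaldehyde in the cyclopropyl member. Both members also give cyclobutanol, with the former H3 on C9 and the former H8 on O4.

No structure is optimised anew for either level: the geometries are those of B3LYP-D3(BJ)/def2-SVP; gaps of 1.0 kcal/mol or less are left uncalled; for either member a barrier is the height above the separated molecules; the kind of energy and the medium stay the same throughout: electronic energy, in the gas phase.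

At M06-2X/def2-TZVP, the difluoromethyl member has a barrier of 33.4 kcal/mol and the cyclopropyl member one of 29.2 kcal/mol: the two lie 4.2 kcal/mol apart, and the cyclopropyl member has the lower barrier.

The difluoromethyl member comes to a barrier of 34.6 kcal/mol at ωB97M-V/def2-TZVP, the cyclopropyl member to one of 30.5 kcal/mol, a gap of 4.1 kcal/mol with the cyclopropyl member as the lower.

Going from M06-2X/def2-TZVP to ωB97M-V/def2-TZVP, the barrier of the difluoromethyl member moves by +1.2 kcal/mol, that of the cyclopropyl member by +1.3 kcal/mol; the gap between the two, counted as the cyclopropyl member's barrier less the difluoromethyl member's, changes from -4.2 kcal/mol to -4.1 kcal/mol, by 0.1 kcal/mol.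

Taking the counted pairs of the class together, 251 pairs of 227 reactions, a gap moves by 0.2 kcal/mol in the median where a barrier moves by 1.3 kcal/mol (sizes alone), and by 0.3 kcal/mol or less in eight pairs of ten; among the 123 pairs with a called gap at M06-2X/def2-TZVP the order is the same at ωB97M-V/def2-TZVP for 111, the other way round for none and too close to call for 12; this pair is among those counted.

When a further pair of the class is taken up, carry the gap over from M06-2X/def2-TZVP to ωB97M-V/def2-TZVP unchanged and allow 0.3 kcal/mol, which covers eight cases of ten; against a gap's 0.2 kcal/mol, a barrier's own median move is 1.3 kcal/mol: twice as much or more; these numbers leave aside how near either level comes to the truth.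

With 0.1 kcal/mol, the move of this pair's gap lies within the allowance of 0.3 kcal/mol; the pair's order holds: the cyclopropyl member has the lower barrier at M06-2X/def2-TZVP and at ωB97M-V/def2-TZVP.

How often such an estimate holds was counted on some computed cases of the class; for further cases it may hold less often.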